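`C=C/[CH:1]=[C:6](Oc1ccccc1)\[CH:7]=[CH:8]/[CH3:3]>>C=C[CH2:1]/[C:6](Oc1ccccc1)=[CH:7]\[CH:8]=[CH2:3]`

`C=C/[CH:1]=[C:6](CC)\[CH:7]=[CH:8]/[CH3:3]>>C=C[CH2:1]/[C:6](CC)=[CH:7]\[CH:8]=[CH2:3]`

As drawn, from left to right, either reaction is a [1,5]-sigmatropic hydrogen shift.

The phenoxy member and the ethyl member share one open chain of seven carbon atoms, and everything drawn as reacting is common to them. The chain starts at an unlabelled vinyl end, runs through C1, C6, C7 and C8, and ends at C3, a methyl carbon that carries H3. C1 and C6 are joined by a double bond, as are C7 and C8, so each molecule is a conjugated triene. In both reactions the H3-C1 bond forms and the H3-C3 bond breaks, in the same step. C6-C1 drops to a single bond and C8-C7 drops to a single bond, while C7-C6 rises to a double bond and C3-C8 rises to a double bond. The one group that differs stands on C6: an oxygen linking C6 to a benzene ring in the phenoxy member, a two-carbon chain in the ethyl member. C6 is bonded directly to C1, the atom that receives H3, and lies three bonds from C3; no bond to C6 forms or breaks. Each product is again a seven-carbon triene, with C1 a methylene between the vinyl end and C6, C3 a methylene end, and the group still on C6.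

The zero of both barriers is the reactant at its lowest located minimum; the numbers compared are electronic energies in the gas phase; no lower barrier is named where the two lie within 1.0 kcal/mol; both levels use one set of geometries, optimised at B3LYP-D3(BJ)/def2-SVP.

The phenoxy member's barrier stands at 39.1 kcal/mol and the ethyl member's at 41.5 kcal/mol at M06-2X/def2-TZVP; the phenoxy member's is the lower by 2.4 kcal/mol.

The phenoxy member comes to a barrier of 38.8 kcal/mol at ωB97M-V/def2-TZVP, the ethyl member to one of 41.3 kcal/mol, a gap of 2.5 kcal/mol with the phenoxy member as the lower.

The phenoxy member's barrier moves by -0.3 kcal/mol from M06-2X/def2-TZVP to ωB97M-V/def2-TZVP, the ethyl member's by -0.2 kcal/mol; the ethyl member's barrier less the phenoxy member's makes a gap of +2.4 kcal/mol before the change and of +2.5 kcal/mol after, a move of 0.1 kcal/mol.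

Over 146 counted pairs, made of 105 reactions of this class, the sizes of the moves have these medians: 0.2 kcal/mol for a barrier, 0.1 kcal/mol for a gap; for eight of ten gaps the move is 0.4 kcal/mol or less; where the gap is called at M06-2X/def2-TZVP, in 58 pairs, the order holds at ωB97M-V/def2-TZVP in 53, turns in none and is too close to call in 5; this pair is among those counted.

Turning to a further pair of the class, the gap at M06-2X/def2-TZVP carries over to ωB97M-V/def2-TZVP as it is, within 0.4 kcal/mol in eight cases of ten; against a gap's 0.1 kcal/mol, a barrier's own median move is 0.2 kcal/mol: twice as much or more; these numbers leave aside how near either level comes to the truth.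

This pair's gap moves by 0.1 kcal/mol, within the allowance of 0.4 kcal/mol; the phenoxy member has the lower barrier at M06-2X/def2-TZVP and at ωB97M-V/def2-TZVP alike: the order holds.

How often such an estimate holds was counted on some computed cases of the class; for further cases it may hold less often.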